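When `ClC#[N+][N-]c1ccccc1` meets `C=C(C)CC`, which carbon of the double bond ends up bonded to the carbon that carries chlorine?

Look at the labelled forms, `Cl[C:3]#[N+:8][N-:9]c1ccccc1` and `CC[C:6](C)=[CH2:4]`. In the chlorine compound, C3 carries the chlorine and is triple-bonded to N8. N8 carries a formal plus charge and is bonded to N9, which carries a formal minus charge and the phenyl ring. In the alkene, C4 is the methylene end of the double bond, and C6 carries a methyl and an ethyl group. You have two atoms ready to bond on each side, C3 and N9 facing C4 and C6, and you can pair them in two ways. Each way gives a five-membered ring.

Here is the first way, the substituted carbon at nitrogen path: `Cl[C:3]#[N+:8][N-:9]c1ccccc1.CC[C:6](C)=[CH2:4]>>CC[C@@:6]1(C)[N:9](c2ccccc2)[N:8]=[C:3](Cl)[CH2:4]1`. C3-C4 forms and N9-C6 forms. You get `CC[C@]1(C)CC(Cl)=NN1c1ccccc1`, where the carbon with the methyl and ethyl groups sits directly on the nitrogen with the phenyl ring. Now the other way, the substituted carbon at carbon path: `Cl[C:3]#[N+:8][N-:9]c1ccccc1.CC[C:6](C)=[CH2:4]>>CC[C@:6]1(C)[C:3](Cl)=[N:8][N:9](c2ccccc2)[CH2:4]1`. Here C3-C6 forms and N9-C4 forms, and you get `CC[C@@:6]1(C)[CH2:4][N:9](c2ccccc2)[N:8]=[C:3]1Cl`, where that same carbon sits directly on the carbon with the chlorine. On both paths the bond between C4 and C6 drops to a single bond. In both products C3 is double-bonded to N8, the chlorine stays on C3 and the phenyl ring stays on N9.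

So what is open? How far have the new bonds come at each transition state? How high is each barrier? And what sets the two transition states apart?

Begin with the substituted carbon at nitrogen path, where the reacting atoms form a ring of five atoms at the transition state. The optimised structure has lengths of 2.40 Å for C3-C4 and 2.69 Å for N9-C6 at the transition state of the substituted carbon at nitrogen path. How far have those bonds come? You need a yardstick for that: by bond order is meant the Wiberg bond order in the IAO basis, at B3LYP-D3(BJ)/def2-SVP. With that yardstick, on average the two forming bonds stand at 15% of their change in bond order at the transition state of the substituted carbon at nitrogen path.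

Turn now to the substituted carbon at carbon path. Its optimised saddle point has lengths of 2.40 Å for C3-C6 and 2.50 Å for N9-C4 at the transition state of the substituted carbon at carbon path. And the progress of its bonds? On average the two forming bonds stand at 19% of their change in bond order.

Now for the heights, and here is the convention behind them: the level is ωB97M-V/def2-TZVP//B3LYP-D3(BJ)/def2-SVP in the gas phase, the energies are given in electronic energy and a barrier is counted from the separated molecules, unless something else is named. How high are the two barriers? From the substituted carbon at nitrogen path to the substituted carbon at carbon path the barrier in electronic energy above the separated molecules at ωB97M-V/def2-TZVP//B3LYP-D3(BJ)/def2-SVP in the gas phase goes up by 2.2 kcal/mol, from 3.2 kcal/mol to 5.4 kcal/mol. And the verdict on the two paths? The substituted carbon at nitrogen path is favoured over the substituted carbon at carbon path, of the paths computed.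

What sets the two transition states apart? Take it one question at a time. Where do they stand along their paths? The transition state is early in both paths. Have the forming bonds come different distances on the two paths? In the calculation, the mean share of their change in bond order that the two forming bonds have made at the transition state of the substituted carbon at nitrogen path, 15%, and that at the transition state of the substituted carbon at carbon path, 19%, are about the same. Do the two new bonds of each path keep pace with each other? Look at the synchronicity: the synchronicity at the transition state of the substituted carbon at nitrogen path, 0.77, is smaller than that at the transition state of the substituted carbon at carbon path, 0.93.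

What about the two products? Each ring carries the same four groups, chlorine, phenyl, methyl and ethyl, in different places. For these two rings, the reaction energy in electronic energy between the separate, relaxed molecules of the two sides at ωB97M-V/def2-TZVP//B3LYP-D3(BJ)/def2-SVP in the gas phase on the substituted carbon at carbon path, -76.8 kcal/mol, is lower than that on the substituted carbon at nitrogen path, -75.5 kcal/mol.

Finally, the level that supplied the geometries has its own pair of barriers. Set them beside the pair you have just read: the barrier in electronic energy above the separated molecules at B3LYP-D3(BJ)/def2-SVP in the gas phase on the substituted carbon at nitrogen path, -1.5 kcal/mol, is lower than that on the substituted carbon at carbon path, 0.8 kcal/mol.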